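Which bonds change in `FC(F)(F)c1ccc([C:3]([CH:5]=[C:9]=[O:4])=[O:2])cc1.C[C:6]#[CH:7]>>C[c:6]1[o:2][c:3](-c2ccc(C(F)(F)F)cc2)[cH:5][c:9](=[O:4])[cH:7]1`, and what barrier does this step have?

Two bonds have to be made, O2-C6 and C9-C7, and every bond already drawn stays between the same two atoms, with only its order changing. As drawn, from left to right, this step is a [4+2] cycloaddition of an alpha-oxoketene with an alkyne to a 4H-pyran-4-one.

Let us take the two molecules one at a time. Start with the alpha-oxoketene. C3 carries the aryl group, a benzene ring with a trifluoromethyl group para to C3, and it holds O2 by a double bond. C3 is also bonded to C5, a carbon with one hydrogen. C5 is double-bonded to C9, and C9 carries O4 at the end of the chain.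

Now the alkyne. It is propyne: C6 bears a methyl group, C7 bears one hydrogen, and a triple bond joins the two carbons.

Next, find the reacting ends. Read along the chain O2, C3, C5, C9: that is a stretch of four atoms, with O2 at one end and C9 at the other. The alkyne brings two atoms, C6 and C7. O2 binds the methyl-bearing carbon C6, and C9 binds the hydrogen-bearing carbon C7.

Inside the stretch, O2-C3 drops to a single bond, C3-C5 gains double-bond character, and C5-C9 drops to a single bond. C6-C7 changes from a triple bond to a double bond.

What is new in the product is a six-membered ring with O2 as its one oxygen. The aryl group on C3 and the methyl group on C6 stand on the two ring carbons bonded to O2, and C9 bears O4 opposite O2.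

Electronic energies in the gas phase, barriers from the separated molecules; both levels on geometries from B3LYP-D3(BJ)/def2-SVP.

11.6 kcal/mol at B3LYP-D3(BJ)/def2-SVP, 19.3 kcal/mol at ωB97M-V/def2-TZVP: this step's barrier moves by +7.7 kcal/mol between the two.

The 127 steps of its class computed alike show +7.4 kcal/mol in the median for that change, eight of ten between +6.1 kcal/mol and +8.2 kcal/mol: this step lies inside that span.

What to allow for on a next step of this class computed alike: 1.3 kcal/mol around the barrier at B3LYP-D3(BJ)/def2-SVP with the class's median added, as in eight of ten or more of these steps.

For this step the sum is 19.0 kcal/mol and the barrier at ωB97M-V/def2-TZVP 19.3 kcal/mol: 0.3 kcal/mol apart, within the allowance; without the median added the miss is 7.7 kcal/mol; this step is itself among the 127 steps counted.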